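`C[C:7](=[O:8])/[C:3](C)=[CH:1]\C[CH3:4]`

Two bonds have to be made here and one broken: C1-C4 forms, O8-H4 forms, and C4-H4 breaks. The starting material is the enone `C[C:7](=[O:8])/[C:3](C)=[CH:1]\C[CH3:4]`. C4 is the methyl end of the ethyl group that hangs on the alkene carbon C1, and H4 is one of its hydrogens. When C4 gives up H4 to the carbonyl oxygen O8 and bonds to C1, a cyclopropane closes, made of C1, C4 and the methylene carbon between them. The drawn structures show the remaining changes. C7-O8 drops to a single bond, C7-C3 rises to a double bond, and C1-C3 drops to a single bond. The product is the enol `C/[C:7]([OH:8])=[C:3](\C)[CH:1]1C[CH2:4]1`, with the three-membered ring attached at C3. At the saddle point the reacting atoms form a ring of six.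

How high is the climb to that saddle point? How does the product compare in energy with the enone? And how does each number respond when the level of theory is changed while the structures are kept? A word on bookkeeping comes before any energy: barriers are counted from the minimum at the reactant end of the path; unless something else is named they are given in electronic energy, in the gas phase, at B3LYP-D3(BJ)/def2-SVP.

For the climb, the calculation gives a barrier in electronic energy above the minimum at the reactant end of the path at B3LYP-D3(BJ)/def2-SVP in the gas phase that comes to 61.0 kcal/mol. For the enol product it gives a 25.0 kcal/mol reaction energy in electronic energy between the minima at the two ends of the path at B3LYP-D3(BJ)/def2-SVP in the gas phase.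

Next comes the same level with its dispersion correction taken away. The calculation then gives a barrier in electronic energy above the minimum at the reactant end of the path at B3LYP/def2-SVP//B3LYP-D3(BJ)/def2-SVP in the gas phase that comes to 61.6 kcal/mol. Alongside it stands a 25.1 kcal/mol reaction energy in electronic energy between the minima at the two ends of the path at B3LYP/def2-SVP//B3LYP-D3(BJ)/def2-SVP in the gas phase. As for the correction itself, at B3LYP-D3(BJ)/def2-SVP, in electronic energy, the D3(BJ) dispersion term moves the barrier, counted from the minimum at the reactant end of the path, by 0.6 kcal/mol, which counts as about the same.

What does the third level give for the same step? The calculation gives a barrier in electronic energy above the minimum at the reactant end of the path at M06-2X/def2-TZVP//B3LYP-D3(BJ)/def2-SVP in the gas phase that comes to 62.9 kcal/mol. For the product end it gives an 18.5 kcal/mol reaction energy in electronic energy between the minima at the two ends of the path at M06-2X/def2-TZVP//B3LYP-D3(BJ)/def2-SVP in the gas phase. Set against the level of the geometries, going from B3LYP-D3(BJ)/def2-SVP to M06-2X/def2-TZVP//B3LYP-D3(BJ)/def2-SVP, in electronic energy in the gas phase, raises the barrier, counted from the minimum at the reactant end of the path, by 1.9 kcal/mol.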